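Look at the reaction as drawn, class: `C/[N+:7]([CH2-:1])=[CH:4]\[C:2](C)=O.C1COC([C:5]#[CH:6])O1>>C[N:7]1[CH2:1][CH:6]=[C:5](C2OCCO2)[C@H:4]1[C:2](C)=O`. On the left, C4 carries the acetyl group through its bond to C2 and is double-bonded to N7. N7 holds a methyl group and the methylene end C1. In the other molecule, C5 carries a five-membered ring with two oxygens, and C6 is the alkyne end with its hydrogen. As drawn, from left to right, this step is a 1,3-dipolar cycloaddition of an azomethine ylide to an alkyne.

Which bonds must form? C4-C5 forms and C1-C6 forms, so two bonds form and a five-membered ring closes through N7. C5-C6 is a triple bond on the left and a double bond on the right, and C4-N7 goes from a double bond to a single bond.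

The saddle point and the minima on both sides were optimised at B3LYP-D3(BJ)/def2-SVP in the gas phase, and every other level here is a single point on those geometries. So how high is the barrier, and how far does the number differ from level to level? What does each level give for the reaction energy?

Energies are given in electronic energy at B3LYP-D3(BJ)/def2-SVP in the gas phase and a barrier is counted from the complex of the two partners, unless something else is named. The calculation gives a barrier of 6.4 kcal/mol in electronic energy above the complex of the two partners at B3LYP-D3(BJ)/def2-SVP in the gas phase. Now take the other levels, one name after another. First comes a barrier of 8.8 kcal/mol in electronic energy above the complex of the two partners at B3LYP/def2-SVP//B3LYP-D3(BJ)/def2-SVP in the gas phase. Then you read a barrier of 7.8 kcal/mol in electronic energy above the complex of the two partners at B3LYP-D3(BJ)/def2-TZVP//B3LYP-D3(BJ)/def2-SVP in the gas phase. The next method comes with two basis sets. One yields a barrier of 6.3 kcal/mol in electronic energy above the complex of the two partners at M06-2X/6-31G(d)//B3LYP-D3(BJ)/def2-SVP in the gas phase. The other yields a barrier of 7.4 kcal/mol in electronic energy above the complex of the two partners at M06-2X/6-311+G(d,p)//B3LYP-D3(BJ)/def2-SVP in the gas phase. The last level brings a barrier of 9.2 kcal/mol in electronic energy above the complex of the two partners at ωB97X-D/def2-TZVP//B3LYP-D3(BJ)/def2-SVP in the gas phase.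

Now the reaction energies, in the same order, starting from the geometry's own level. You begin with a reaction energy of -64.9 kcal/mol in electronic energy between the minima at the two ends of the path at B3LYP-D3(BJ)/def2-SVP in the gas phase. Next stands a reaction energy of -62.6 kcal/mol in electronic energy between the minima at the two ends of the path at B3LYP/def2-SVP//B3LYP-D3(BJ)/def2-SVP in the gas phase. Then you have a reaction energy of -59.2 kcal/mol in electronic energy between the minima at the two ends of the path at B3LYP-D3(BJ)/def2-TZVP//B3LYP-D3(BJ)/def2-SVP in the gas phase. The method with two basis sets brings a reaction energy of -72.0 kcal/mol in electronic energy between the minima at the two ends of the path at M06-2X/6-31G(d)//B3LYP-D3(BJ)/def2-SVP in the gas phase. Its other basis set yields a reaction energy of -66.8 kcal/mol in electronic energy between the minima at the two ends of the path at M06-2X/6-311+G(d,p)//B3LYP-D3(BJ)/def2-SVP in the gas phase. The last entry is a reaction energy of -69.5 kcal/mol in electronic energy between the minima at the two ends of the path at ωB97X-D/def2-TZVP//B3LYP-D3(BJ)/def2-SVP in the gas phase.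

How far does each barrier stand from the one at the geometry's own level? Go through them in the same order. For the first single point, from B3LYP-D3(BJ)/def2-SVP to B3LYP/def2-SVP//B3LYP-D3(BJ)/def2-SVP the barrier, counted from the complex of the two partners, rises by 2.4 kcal/mol; both barriers are in electronic energy in the gas phase. For the second, from B3LYP-D3(BJ)/def2-SVP to B3LYP-D3(BJ)/def2-TZVP//B3LYP-D3(BJ)/def2-SVP the barrier, counted from the complex of the two partners, rises by 1.4 kcal/mol; both barriers are in electronic energy in the gas phase. With the two basis sets of the next method, you take one at a time. For the first of them, from B3LYP-D3(BJ)/def2-SVP to M06-2X/6-31G(d)//B3LYP-D3(BJ)/def2-SVP the barrier, counted from the complex of the two partners, moves by 0.1 kcal/mol: the two values count as about the same; both barriers are in electronic energy in the gas phase. For the other, from B3LYP-D3(BJ)/def2-SVP to M06-2X/6-311+G(d,p)//B3LYP-D3(BJ)/def2-SVP the barrier, counted from the complex of the two partners, moves by 1.0 kcal/mol: the two values count as about the same; both barriers are in electronic energy in the gas phase. And for the last level, from B3LYP-D3(BJ)/def2-SVP to ωB97X-D/def2-TZVP//B3LYP-D3(BJ)/def2-SVP the barrier, counted from the complex of the two partners, rises by 2.8 kcal/mol; both barriers are in electronic energy in the gas phase.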